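`C[CH:9]=[O:2].[H]/N=[CH:5]\[C:4](N)=O`

C9-C4 and O2-C5 have to be made and C4-C5 has to be broken in `C[CH:9]=[O:2].[H]/N=[CH:5]\[C:4](N)=O>>[H]/N=[CH:5]\[O:2][CH:9](C)[C:4](N)=O`: what sits at these atoms, and how high is the barrier of this step?

The bonds that change in this step: a carbon-carbon bond forms, a carbon-oxygen bond forms, a carbon-carbon bond breaks and a carbon-oxygen double bond becomes a single bond; the members of its class, steps that start from two molecules, drawn from a public data set and recomputed here, share this pattern. The class takes in which changing bonds share an atom and leaves out all else in a structure; in size the members go up to 10 non-hydrogen atoms.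

Acetaldehyde is one partner: C9 carries a methyl group and a hydrogen and is doubly bonded to O2. The other partner holds an imine end and an amide end on a chain of two carbons. C5 carries a hydrogen and is doubly bonded to a nitrogen that bears one hydrogen. C4 is the carbonyl carbon of a primary amide group, with its own oxygen and an amino group. Neither molecule carries a formal charge as drawn. C4-C5 is the sole link between the imine end and the amide end, and it breaks. C9-O2 drops to a single bond. At the saddle point the reacting atoms C9, O2, C5 and C4 form a ring of four atoms. In the product, the new bond C9-C4 puts the amide group on C9, which now bears the methyl group, a hydrogen, O2 and C4. The new bond O2-C5 makes O2 a bridge between C9 and C5, and C5 bears O2 where it bore C4.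

The geometries come from B3LYP-D3(BJ)/def2-SVP; the barriers, electronic energies in the gas phase, count from the separated molecules. This step's barrier is 78.4 kcal/mol at B3LYP/def2-SVP and 72.7 kcal/mol at B3LYP-D3(BJ)/def2-SVP: it moves by -5.7 kcal/mol. Its class, 73 steps computed alike, has a median of -5.4 kcal/mol for that change, with eight of ten from -7.3 kcal/mol to -4.3 kcal/mol: this step lies inside that span. What to allow for on a next step of this class computed alike: 1.9 kcal/mol around the barrier at B3LYP/def2-SVP with the class's median added, as in eight of ten or more of these steps. This step itself: 78.4 kcal/mol at B3LYP/def2-SVP against 72.7 kcal/mol at B3LYP-D3(BJ)/def2-SVP, 5.7 kcal/mol apart; with the median added 73.0 kcal/mol, 0.3 kcal/mol apart: within the allowance. This step belongs to the 73 steps counted.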